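`N[C:3](=O)[C:6](=[O:4])/[C:8](N)=[CH:1]/O`

Student: If I quote a barrier for this carbamoyl shift, how far does the number depend on the level I name with it?

Tutor: Start with the bonds. C3-C1 forms and C6-C3 breaks. Those are the two events that the drawn structures demand in `N[C:3](=O)[C:6](=[O:4])/[C:8](N)=[CH:1]/O>>N[C:3](=O)[C@@H:1](O)[C:8](N)=[C:6]=[O:4]`. In the reactant `N[C:3](=O)[C:6](=[O:4])/[C:8](N)=[CH:1]/O` the amide carbon C3 is bonded to the ketone carbon C6, and C6 is bonded to C8, the carbon that bears the amino group and is doubly bonded to C1. In the product `N[C:3](=O)[C@@H:1](O)[C:8](N)=[C:6]=[O:4]` the amide group stands on C1, beside the hydroxyl group. The rest of the skeleton adjusts around this move. C8-C1 drops to a single bond. C6-C8 rises to a double bond. C6 then holds two double bonds, one to C8 and one to O4. At the saddle point four of the five reacting atoms form a ring, and C6-O4, a bond that is drawn double on both sides and changes only in its computed order, lies outside that ring.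

The saddle point and the minima on both sides of it were optimised at B3LYP-D3(BJ)/def2-SVP; every other level enters as a single point on those structures. A word on conventions comes next: what follows is electronic energy at B3LYP-D3(BJ)/def2-SVP in the gas phase wherever nothing else is named, with each barrier counted from the minimum at the reactant end of the path.

What does the dispersion term do to the climb? What happens to the barrier at each of the two other levels? And how high is it in each case?

For the dispersion term, at B3LYP-D3(BJ)/def2-SVP, in electronic energy, the D3(BJ) dispersion term moves the barrier, counted from the minimum at the reactant end of the path, by 0.3 kcal/mol, which counts as about the same. Turning to a different level, the calculation finds that going from B3LYP-D3(BJ)/def2-SVP to M06-2X/def2-TZVP//B3LYP-D3(BJ)/def2-SVP, in electronic energy in the gas phase, raises the barrier, counted from the minimum at the reactant end of the path, by 2.7 kcal/mol. For the remaining level, going from B3LYP-D3(BJ)/def2-SVP to ωB97M-V/def2-TZVP//B3LYP-D3(BJ)/def2-SVP, in electronic energy in the gas phase, raises the barrier, counted from the minimum at the reactant end of the path, by 1.1 kcal/mol.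

Now the barriers themselves, in the same order of levels: the barrier in electronic energy above the minimum at the reactant end of the path in the gas phase, always with the saddle point and the minima on both sides as optimised at B3LYP-D3(BJ)/def2-SVP, comes to 75.1 kcal/mol at B3LYP-D3(BJ)/def2-SVP, 75.4 kcal/mol at B3LYP/def2-SVP, 77.9 kcal/mol at M06-2X/def2-TZVP and 76.3 kcal/mol at ωB97M-V/def2-TZVP.

The reaction energies answer a separate question, namely where the product minimum lies against the reactant minimum. At the geometry's own level the step has a reaction energy in electronic energy between the minima at the two ends of the path at B3LYP-D3(BJ)/def2-SVP in the gas phase that comes to 19.9 kcal/mol. Leaving the dispersion term aside gives a reaction energy in electronic energy between the minima at the two ends of the path at B3LYP/def2-SVP//B3LYP-D3(BJ)/def2-SVP in the gas phase that comes to 20.5 kcal/mol. The next single point yields a reaction energy in electronic energy between the minima at the two ends of the path at M06-2X/def2-TZVP//B3LYP-D3(BJ)/def2-SVP in the gas phase that comes to 15.7 kcal/mol. The final one returns a reaction energy in electronic energy between the minima at the two ends of the path at ωB97M-V/def2-TZVP//B3LYP-D3(BJ)/def2-SVP in the gas phase that comes to 15.2 kcal/mol.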